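`C[N:6]([C:1](c1cccc(Cl)c1)=[O:7])[SiH:3](C)C>>C/[N:6]=[C:1](\c1cccc(Cl)c1)[O:7][SiH:3](C)C`

`C[N:6]([C:1](C(F)F)=[O:7])[SiH:3](C)C>>C/[N:6]=[C:1](\C(F)F)[O:7][SiH:3](C)C`

One class holds both reactions shown: taken from left to right as drawn, either one is a 1,3-shift of a silyl group from nitrogen to oxygen.

The 3-chlorophenyl member and the difluoromethyl member share the same reacting atoms: carbon C1, nitrogen N6, oxygen O7 and silicon Si3, with one methyl group on N6 and, on Si3, two methyl groups and a hydrogen atom. On the left-hand side of each reaction stands an amide with the silyl group on its nitrogen N6; on the right-hand side stands an isomer with the silyl group on oxygen O7. The right-hand side has the new bond Si3-O7, and the bond Si3-N6 is lost. In the same change, N6-C1 rises to a double bond and C1-O7 drops to a single bond. The one group that is changed is the substituent on C1: a 3-chlorophenyl ring in the 3-chlorophenyl member, a difluoromethyl group in the difluoromethyl member. On both sides of each reaction this group is bonded directly to C1, an atom whose bonds change. The chlorine atom sits at the meta position of the ring relative to C1, and the two fluorine atoms sit on the carbon bonded to C1.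

Lower means more negative or less positive, and a lower member is named only where the two differ by more than 1.0 kcal/mol; neither kind of energy has structures of its own: structures and harmonic frequencies are those of B3LYP-D3(BJ)/def2-SVP; either member's reaction energy is a difference between the reactant and the product, each at its lowest located minimum: right-hand side less left-hand side; only the kind of energy changes; level and medium stay B3LYP-D3(BJ)/def2-SVP and the gas phase; in the zero-point-corrected energy each molecule's electronic energy is raised by the zero-point energy of its harmonic vibrations. Taken in electronic energy, the reaction energy is 3.3 kcal/mol in the 3-chlorophenyl member's case and 4.5 kcal/mol in the difluoromethyl member's; the two differ by 1.2 kcal/mol, with the 3-chlorophenyl member the lower. The 3-chlorophenyl member's reaction energy in the zero-point-corrected energy amounts to 3.0 kcal/mol, the difluoromethyl member's to 4.0 kcal/mol, 1.0 kcal/mol from each other: no lower member is named. The difluoromethyl member's reaction energy less the 3-chlorophenyl member's equals the energy of an exchange on paper, in which the difluoromethyl member's reaction runs forwards and the 3-chlorophenyl member's backwards. As the kind of energy changes, the 3-chlorophenyl member's reaction energy shifts by -0.3 kcal/mol, the difluoromethyl member's by -0.5 kcal/mol: the difference goes from +1.2 kcal/mol to +1.0 kcal/mol, a change of 0.2 kcal/mol. In this class, where 216 pairs of 160 reactions are counted, 0.2 kcal/mol is the median size of a difference's change, 0.4 kcal/mol that of a reaction energy's shift; in eight pairs out of ten the change is 0.3 kcal/mol or less; a lower member can be named in electronic energy in 95 pairs: in the zero-point-corrected energy the same member is lower in 87, the other in none, and the call is too close in 8; that count includes this pair. On a further pair from this class, take the difference as it stands in electronic energy and use that value in the zero-point-corrected energy: eight pairs out of ten stay within 0.3 kcal/mol; the lower member stays the lower in 87 of 95 pairs that can be ranked; the 0.2 kcal/mol of a difference compares with 0.4 kcal/mol for a reaction energy on its own: at least double; what is measured is the change of the kind of energy, not the error of the harmonic treatment. For this pair the rule is off by 0.2 kcal/mol, a miss within the 0.3 kcal/mol that covers eight pairs in ten; and a ranking is possible in electronic energy (the 3-chlorophenyl member lower) but not in the zero-point-corrected energy.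

How often such an estimate holds was counted on some computed cases of the class; for further cases it may hold less often.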